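`C[C:7]1=[CH:6]C[CH:4]=[CH:5]1.N#C[C:2]#[CH:9]>>C[C:7]1=[CH:5][C@H:4]2C[C@@H:6]1[CH:9]=[C:2]2C#N`

`N#C[C:7]1=[CH:6]C[CH:4]=[CH:5]1.N#C[C:2]#[CH:9]>>N#C[C:7]1=[CH:5][C@@H:4]2C[C@H:6]1[CH:9]=[C:2]2C#N`

The pair shown is made of two reactions of a single class: each time, from left to right as drawn, a Diels-Alder reaction with an alkyne as the dienophile.

The single change between the two structures is the group on C7: a methyl group in the methyl member, a cyano group in the cyano member. On the left-hand side of each reaction stand two molecules. One is a five-membered ring with C6-C7 and C5-C4 as its double bonds, C7 bonded to C5, and a methylene carbon linking C6 to C4. The other is an alkyne, C9-C2, with a cyano group on C2 in both members. On the right-hand side stands one bicyclic molecule: a six-membered ring of C4, C5, C7, C6, C9 and C2, spanned by the methylene carbon. Two bonds form, C6-C9 and C4-C2, and none breaks. C6-C7 drops to a single bond, C5-C4 drops to a single bond, C7-C5 rises to a double bond, and the triple bond C9-C2 is a double bond on the right-hand side. The varied group sits on C7 on both sides. C7 is an atom whose bonds change; it takes neither new bond, and it stands next to C6, which carries C6-C9. C4 lies two bonds from C7, across C5.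

Which member has the lower, that is the more negative, reaction energy is said only for differences above 1.0 kcal/mol; the same structures, those optimised in the gas phase, are used in both media; the four reaction energies are electronic energies, computed at B3LYP-D3(BJ)/def2-SVP; either member's reaction energy is a difference between the separate, relaxed molecules of the two sides: right-hand side less left-hand side.

In the gas phase the methyl member shows a reaction energy of -39.8 kcal/mol, the cyano member one of -38.5 kcal/mol; the difference comes to 1.3 kcal/mol, and the lower value belongs to the methyl member.

For the reaction energy in a conductor-like polarizable continuum model of acetonitrile the calculation returns -39.6 kcal/mol for the methyl member and -38.3 kcal/mol for the cyano member: the methyl member is lower in reaction energy by 1.3 kcal/mol.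

On paper, the cyano member's reaction forwards and the methyl member's backwards add up to an exchange, whose energy is the cyano member's reaction energy less the methyl member's.

The methyl member's reaction energy shifts by +0.2 kcal/mol between the gas phase and the conductor-like model of acetonitrile; the cyano member's shifts by +0.2 kcal/mol: the difference stays at +1.3 kcal/mol, the same to the tenth.

In this class, where 112 pairs of 157 reactions are counted, signs aside, the median is 1.0 kcal/mol for a reaction energy's shift and 0.4 kcal/mol for a difference's change, and 0.9 kcal/mol bounds the change in eight pairs out of ten; a lower member is named in the gas phase in 92 pairs; in the conductor-like model of acetonitrile that member stays lower in 84, gives way in none, and the call is too close in 8; this pair is one of the pairs counted for the class.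

If a further pair from the class is to be judged, the difference in the gas phase serves as the estimate in the conductor-like model of acetonitrile, to within 0.9 kcal/mol eight times out of ten; the lower member stays the lower in 84 of 92 pairs that can be ranked; a difference changes by 0.4 kcal/mol in the median, a reaction energy on its own shifts by 1.0 kcal/mol: at least twice as much; whether the continuum model is right in itself, these counts do not say.

The rule holds exactly here: the difference is the same to the tenth at both settings; and the methyl member keeps the lower reaction energy from the gas phase to the conductor-like model of acetonitrile.

How often such an estimate holds was counted on some computed cases of the class; for further cases it may hold less often.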